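`CC/[CH:6]=[N+:9](/C)[O-:5].C[CH:3]=[CH2:2]`

Trust nothing yet, and begin with what the drawing plainly shows. C6 carries an ethyl group and one hydrogen, and it is double-bonded to N9. N9 bears a methyl group and the formal positive charge. O5, joined to N9, bears the formal negative charge. In the partner, C3 carries a methyl group and one hydrogen, and C2 is a methylene end, double-bonded to C3. The reaction as drawn is `CC/[CH:6]=[N+:9](/C)[O-:5].C[CH:3]=[CH2:2]>>CC[C@@H:6]1[N:9](C)[O:5][CH2:2][C@@H:3]1C`.

The step drawn here, read from left to right, is a 1,3-dipolar cycloaddition of a nitrone to an alkene.

Read the labels with care. C6-C3 forms, and O5-C2 forms. C6-N9 drops to a single bond, and C3-C2 drops to a single bond. The drawn product holds a ring of five atoms: C6, N9, O5, C2 and C3. The ethyl group stays on C6, one methyl group stays on C3 and the other stays on N9, while C2 is now a ring methylene bonded to O5. No formal charge remains in the product. A drawing gives connections and formal charges, and it gives no energy. The calculation takes the exo path, with the methyl group on C3 as its reference group.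

A sceptic asks for the terms before the numbers. Unless something else is named, barriers are counted from the complex of the two partners and given in electronic energy, in the gas phase, at B3LYP-D3(BJ)/def2-SVP. The bond orders are of Wiberg's kind, in the IAO basis.

How far apart do C6 and C3 stand, how far O5 and C2, and at what energy? 3% into the stretch of the path in which the bonds change, the electronic energy at B3LYP-D3(BJ)/def2-SVP in the gas phase stands at 7.8 kcal/mol above the complex of the two partners; C6-C3 is 2.76 Å long (bond order 0.05), O5-C2 is 2.58 Å long (0.06).

How high is the barrier, and what does a second level of theory say to it? The path carries a 19.5 kcal/mol barrier above the complex of the two partners, in electronic energy at B3LYP-D3(BJ)/def2-SVP in the gas phase. Beside it stands a 22.4 kcal/mol barrier above the complex of the two partners, in electronic energy at ωB97M-V/def2-TZVP//B3LYP-D3(BJ)/def2-SVP in the gas phase.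

Where does the transition state lie? The transition state lies at 51% of the stretch of the path in which the bonds change.

Is that early or late, once the bonds are the yardstick? Judged by how far the bond changes have come, the transition state is early. Along the path the bonds change in one stage.

Back to C6-C3 and O5-C2: how long is each at that point, and what bond order has each reached? 51% into the stretch of the path in which the bonds change, the electronic energy at B3LYP-D3(BJ)/def2-SVP in the gas phase stands at 19.5 kcal/mol above the complex of the two partners; C6-C3 is 2.18 Å long (bond order 0.40), O5-C2 is 2.12 Å long (0.37). From the point at 51% of that stretch the energy has 39.3 kcal/mol yet to fall to the minimum at the product end of the path. The calculation gives a reaction energy that comes to -19.8 kcal/mol between the minima at the two ends of the path, in electronic energy at B3LYP-D3(BJ)/def2-SVP in the gas phase.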